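How far does the barrier of this ketene and aldehyde step differ between two kinds of calculation, does the step go with its class, and what do I allow for on a next step of that class?

Take the drawing first, and look at which groups sit on the reacting atoms: `CC[CH:9]=[C:4]=O.COC(=O)OC[CH:6]=[O:8]>>CC[C@@H:9]1[C:4](=O)[O:8][C@H:6]1COC(=O)OC`

The step drawn here, read from left to right, is a [2+2] cycloaddition of a ketene with a carbonyl compound to a beta-lactone.

The left-hand molecule is a ketene. Its central carbon, C4, carries the ketene oxygen and is double-bonded to C9, and C9 bears one hydrogen and an ethyl group. The right-hand molecule is an aldehyde. Its carbonyl carbon, C6, bears one hydrogen and a methylene group, and that methylene is joined through an oxygen to a methyl carbonate group. O8 is the aldehyde oxygen, bonded to C6 alone. Neither molecule carries a formal charge as drawn.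

Two bonds form between the molecules. C9-C6 forms, joining the ethyl-bearing end of the ketene to the aldehyde carbon. C4-O8 forms, joining the central ketene carbon to the aldehyde oxygen. In the same step C9-C4 drops to a single bond, and C6-O8 drops to a single bond. The ethyl group and the methyl carbonate group take part in none of these changes.

New in the product is a four-membered lactone ring of C9, C4, O8 and C6. C4 is now its carbonyl carbon, C9 now bears the ethyl group and one hydrogen, and C6 now bears the side chain and one hydrogen, both drawn as stereocentres.

On geometries from B3LYP-D3(BJ)/def2-SVP throughout: electronic energies in the gas phase, with barriers from the separated molecules. From B3LYP/def2-SVP to B3LYP-D3(BJ)/def2-SVP this step's barrier goes from 24.2 kcal/mol to 17.1 kcal/mol: by -7.1 kcal/mol. Of its class 357 steps are computed alike: for them that move has a median of -5.8 kcal/mol, and eight of ten lie between -7.6 kcal/mol and -4.4 kcal/mol: this step lies inside that span. For a next step of this class computed alike: add the class's median to the barrier at B3LYP/def2-SVP and allow for 1.8 kcal/mol: so near the sum came to the barrier at B3LYP-D3(BJ)/def2-SVP in eight of ten or more of these steps. Held against this step: the sum, 18.4 kcal/mol, lies 1.3 kcal/mol from the barrier at B3LYP-D3(BJ)/def2-SVP, 17.1 kcal/mol: inside the allowance.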